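The forecaster's opening thought on `N#C/[CH:7]=[CH:3]/[CH:2]=[CH2:1].COC(=O)[C:9]#[C:6]C(F)(F)F>>COC(=O)[C:9]1=[C:6](C(F)(F)F)[CH2:1][CH:2]=[CH:3][C@@H:7]1C#N` was that the two molecules would make a poor pair. As drawn, from left to right, this step is a Diels-Alder reaction with an alkyne as the dienophile. Turning an acyl group about its bond to the alkyne carbon can give more than one saddle point, and only one of them is given here, so its barrier is not shown to be the lowest; in a check of twelve reactions of ester and ketone alkynes (b3lyp-d3bj with def2-svp, three starts each, one group turned) two or three were found, the next about as high as the lowest on ten. Partner A is `[CH2:1]=[CH:2]/[CH:3]=[CH:7]/C#N`, which bears C1, C2, C3 and C7, and partner B is `COC(=O)[C:9]#[C:6]C(F)(F)F`, which bears C6 and C9.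

Start with what the drawing shows. C1 is the bare methylene end of the diene, and C7, at the other end, carries the cyano group. C6 carries the trifluoromethyl group and C9 carries the ester group. Two bonds form, C1-C6 and C7-C9, and closing them gives a six-membered ring. In that ring C2-C3 rises to a double bond, C1-C2 and C3-C7 each drop to a single bond, and the triple bond C6-C9 becomes a double bond.

The forecaster reasoned that the ester and trifluoromethyl groups would make the alkyne strongly electron-poor. It reasoned that the cyano group would drain density from the diene, so the normal donor-acceptor pairing should be weak. The forecaster expected a barrier clearly above that of a plain butadiene adding to an activated alkyne.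

The two forming bonds were thought to differ. The forecaster mistook the unsubstituted end C1 for the more electron-rich end of the diene, though the conjugated cyano group makes C1 the electrophilic end. It reasoned that C6 should best accept electrons because it stands beta to the ester group. C1-C6 should therefore be the more advanced bond and stay near a normal forming-bond distance. The forecaster expected C7-C9 to be notably longer because, on the same reasoning, the cyano group should deactivate C7 and C9 should be the less electrophilic carbon. The forecaster judged that such a barrier and a strongly exothermic ring closure would give a geometry neither very early nor very late, so the transition state should be central.

Now to the calculation. The saddle point it locates has a single imaginary frequency of 332i cm-1, and the path has a single stage.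

Next comes the height of the climb. Unless something else is named, barriers are counted from the separated molecules and given in electronic energy, in the gas phase, at ωB97M-V/def2-TZVP//B3LYP-D3(BJ)/def2-SVP. A first estimate is a barrier that comes to 7.8 kcal/mol above the separated molecules, in electronic energy at B3LYP-D3(BJ)/def2-SVP in the gas phase. That estimate can be split into the cost of bending the two molecules and the return from their contact: the 13.9 kcal/mol of electronic energy to distort partner A, the 12.1 kcal/mol of electronic energy to distort partner B and the electronic interaction energy of -18.2 kcal/mol between them add up to the barrier of 7.8 kcal/mol in electronic energy above the separated molecules at B3LYP-D3(BJ)/def2-SVP in the gas phase. The figure for the full treatment is a barrier that comes to 14.3 kcal/mol above the separated molecules, in electronic energy at ωB97M-V/def2-TZVP//B3LYP-D3(BJ)/def2-SVP in the gas phase. The blind forecast of 27.0 kcal/mol for the barrier in electronic energy above the separated molecules at ωB97M-V/def2-TZVP//B3LYP-D3(BJ)/def2-SVP in the gas phase proved 12.7 kcal/mol too high. Beyond the saddle point the path runs on to the product, with a reaction energy that comes to -66.9 kcal/mol between the separate, relaxed molecules of the two sides, in electronic energy at ωB97M-V/def2-TZVP//B3LYP-D3(BJ)/def2-SVP in the gas phase.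

On to the geometry of the saddle point, beginning at the methylene end of the diene. The optimised structure has C1-C6 at 2.12 Å at the transition state. The forecast of 2.15 Å for C1-C6 proved 0.03 Å too long, which counts as a hit. Across the ring, at the carbon bearing the cyano group, the structure has C7-C9 at 2.56 Å. The forecast of 2.45 Å for C7-C9 proved 0.11 Å too short, which counts as a hit. For comparison, the finished ring has C1-C6 at 1.51 Å at the product end of the path and C7-C9 at 1.52 Å.

Lengths are one gauge of these bonds, and electrons give another: by bond order is meant the Wiberg bond order in the IAO basis, by charge the IAO charge, at B3LYP-D3(BJ)/def2-SVP. The two new bonds show a bond order of 0.36 for C1-C6 at the transition state and a bond order of 0.18 for C7-C9. Along the old diene chain the structure has a bond order of 1.50 for C1-C2, a bond order of 1.33 for C2-C3 and a bond order of 1.53 for C3-C7. The alkyne link shows a bond order of 2.41 for C6-C9.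

Next, the orbitals and the electrons. For the two possible pairings of frontier orbitals, the gap from the HOMO of partner B to the LUMO of partner A at B3LYP-D3(BJ)/def2-SVP, 6.0 eV, is larger than the gap from the HOMO of partner A to the LUMO of partner B at B3LYP-D3(BJ)/def2-SVP, 5.0 eV. Partner A has given up 0.12 e of charge at the transition state, and partner B has taken up 0.12 e of charge at the transition state. In the motion across the saddle point, C1-C6 makes up 77% of the stretching of the two forming bonds in the imaginary mode, and C7-C9 makes up 23% of the stretching of the two forming bonds in the imaginary mode.

That leaves the position of the saddle point on the path. C1-C6 has made 35% of its change in bond order at the transition state, and C7-C9 has made 19% of its change in bond order. The two forming bonds have made 27% of their change in bond order on average. The blind forecast that the transition state would be central does not hold: the transition state is early.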